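`Clc1c[c:5](=[O:4])[nH:9]cn1.[OH2:7]`

The left-hand molecule is a six-membered ring containing two nitrogen atoms, and the reacting atoms can be read from its substituents. The carbonyl oxygen O4 sits on C5, and C5 is bonded directly to the ring nitrogen N9, which carries H9. A chlorine atom stands on the ring carbon one position beyond the carbon next to C5, on the side away from N9. The second partner is one molecule of water, with O7 carrying H7. The reaction as drawn is `Clc1c[c:5](=[O:4])[nH:9]cn1.[OH2:7]>>Clc1c[c:5]([OH:4])[n:9]cn1.[OH2:7]`.

The step drawn here, read from left to right, is a tautomerisation by a 1,3-proton shift over one relay molecule.

Reading the two sides against each other, H9 leaves N9 and ends on O7, while H7 leaves O7 and ends on O4. Two bonds form, H9-O7 and O4-H7, and two break, H9-N9 and O7-H7. C5-O4 drops to a single bond. O7 thus gives up one hydrogen and takes up another, and the water molecule is drawn alike on the two sides apart from which hydrogen it carries.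

For the energies that enter below, here the level is B3LYP-D3(BJ)/ma-def2-SVP (with p functions on hydrogen) in a conductor-like polarizable continuum model of water, energies are told in electronic energy and a barrier is measured from the complex of the two partners, save where something else is named; the geometries were optimised in that medium too. Bond orders are Wiberg bond orders in the IAO basis and charges are IAO charges.

Along the path, the atoms to watch are H9 and H7, with the bonds H9-O7, O4-H7, H9-N9 and O7-H7. Once 7% of the stretch of the path in which the bonds change lies behind, the electronic energy at B3LYP-D3(BJ)/ma-def2-SVP (with p functions on hydrogen) in a conductor-like polarizable continuum model of water has come to 1.7 kcal/mol above the complex of the two partners; H9-O7 measures 1.72 Å (bond order 0.11), O4-H7 measures 1.69 Å (0.13), H9-N9 measures 1.04 Å (0.76), O7-H7 measures 0.99 Å (0.74).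

Where does the transition state lie? 53% of the stretch of the path in which the bonds change lies before the transition state.

The climb to it comes out as a 14.8 kcal/mol barrier above the complex of the two partners, in electronic energy at B3LYP-D3(BJ)/ma-def2-SVP (with p functions on hydrogen) in a conductor-like polarizable continuum model of water. Beside it stands a 15.9 kcal/mol barrier above the complex of the two partners, in electronic energy at ωB97M-V/def2-TZVP//B3LYP-D3(BJ)/ma-def2-SVP (with p functions on hydrogen) in a conductor-like polarizable continuum model of water.

How far have the forming and breaking bonds moved at that saddle point? At the transition state the four forming and breaking bonds stand, on average, at 49% of their change in bond order; under 40% counts as early and over 60% as late, so it is central; the per cent of the stretch measures something else, the place on the way.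

Do the two bonds at H9 change together or one after the other? Along the path H9-O7 and H9-N9 change together.

And the two bonds at H7? Along the path O4-H7 and O7-H7 change together.

How do the bonds at H9 stand against those at H7 at the saddle point? At the transition state, H9-O7 is further along than O4-H7, and at the transition state, H9-N9 is further along than O7-H7. The path runs in one stage.

Attention then returns to H9-O7, O4-H7, H9-N9 and O7-H7. Once 95% of the stretch of the path in which the bonds change lies behind, the electronic energy at B3LYP-D3(BJ)/ma-def2-SVP (with p functions on hydrogen) in a conductor-like polarizable continuum model of water has come to 6.0 kcal/mol above the complex of the two partners; H9-O7 measures 0.99 Å (bond order 0.72), O4-H7 measures 1.01 Å (0.68), H9-N9 measures 1.75 Å (0.14), O7-H7 measures 1.61 Å (0.17). The step as a whole carries a reaction energy that comes to 4.9 kcal/mol between the minima at the two ends of the path, in electronic energy at B3LYP-D3(BJ)/ma-def2-SVP (with p functions on hydrogen) in a conductor-like polarizable continuum model of water.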